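`COC(=O)[N-:2][N+:5](C)=[CH2:3].c1coc([C:1]#[CH:7])c1`

Two bonds have to be made, C3-C7 and N2-C1, at the expense of the double bond C3-N5 and the triple bond C7-C1, in the step `COC(=O)[N-:2][N+:5](C)=[CH2:3].c1coc([C:1]#[CH:7])c1>>COC(=O)[N:2]1[N:5](C)[CH2:3][CH:7]=[C:1]1c1ccco1`. The step drawn here, read from left to right, is a 1,3-dipolar cycloaddition of an azomethine imine to an alkyne.

The dipole `[CH2:3]=[N+:5](C)[N-:2]C(=O)OC` is a chain of three atoms, C3, N5 and N2, with a formal positive charge on N5 and a formal negative charge on N2. C3 is a methylene end, double-bonded to N5. N5 also bears a methyl group, and N2 bears a methoxycarbonyl group through its carbonyl carbon. The alkyne `[CH:7]#[C:1]c1ccco1` is a terminal one: C7 bears a hydrogen, and C1 bears a furan ring, joined through the ring carbon next to the furan oxygen.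

The product `COC(=O)[N:2]1[C:1](c2ccco2)=[CH:7][CH2:3][N:5]1C` is one molecule with a new five-membered ring that contains two adjacent nitrogens. Neither of the formal charges appears on this side. The new bond C3-C7 joins the methylene end of the dipole to the hydrogen-bearing alkyne carbon, and the new bond N2-C1 joins the negatively charged nitrogen to the furan-bearing alkyne carbon. C3-N5 drops to a single bond. C7-C1 drops to a double bond, and this is the double bond of the new ring, with the furan ring on C1 and the hydrogen on C7.

Reaction energies are differences between the separate, relaxed molecules of the two sides; both levels are run on one set of geometries, from B3LYP-D3(BJ)/def2-SVP; the energies are electronic, in the gas phase. For this step the calculation gives a reaction energy of -67.5 kcal/mol at B3LYP-D3(BJ)/def2-SVP and of -58.0 kcal/mol at B3LYP-D3(BJ)/def2-TZVP; the shift is +9.5 kcal/mol. For this class (448 counted steps), the shift has a median of +9.2 kcal/mol, eight of ten from +8.2 kcal/mol to +10.2 kcal/mol; this step is among those counted and lies inside that span. Given a further step of the class, the reaction energy at B3LYP-D3(BJ)/def2-TZVP is estimated as the one at B3LYP-D3(BJ)/def2-SVP plus 9.2 kcal/mol, with a margin of 1.0 kcal/mol, as far as that span reaches from the median; the margin tells how well the one level can stand in for the other in this class, not how accurate either is. For this step the rule yields -67.5 kcal/mol plus 9.2 kcal/mol, that is -58.3 kcal/mol, where B3LYP-D3(BJ)/def2-TZVP gives -58.0 kcal/mol, 0.3 kcal/mol away, inside the margin; if the 9.2 kcal/mol is left out, the gap comes to 9.5 kcal/mol.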